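Read from the drawing, `CC(C)(C)[C:9]#[N+:8][N-:3]C.CC(=O)[C:6]#[CH:2]>>CC(=O)[c:6]1[c:9](C(C)(C)C)[n:8][n:3](C)[cH:2]1` puts a tert-butyl group on C9 and a methyl group on N3, the two outer atoms of the chain of C9, N8 and N3. N8 carries no substituent. As drawn, a triple bond joins C9 to N8, N8 bears a formal positive charge and N3 a formal negative charge. In the other molecule a triple bond joins C6 and C2, with an acetyl group on C6 and a hydrogen on C2. As drawn, from left to right, this step is a 1,3-dipolar cycloaddition of a nitrile imine to an alkyne. Here partner A is `C[N-:3][N+:8]#[C:9]C(C)(C)C`, which bears N3, N8 and C9, and partner B is `[CH:2]#[C:6]C(C)=O`, which bears C2 and C6. Two bonds form, C9-C6 and N3-C2. The product has a ring of five atoms, namely C6, C9, N8, N3 and C2. The tert-butyl and acetyl groups stand on neighbouring ring atoms there, and N3 keeps its methyl group.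

What might the structures alone lead one to anticipate? The forecaster reasoned that the acetyl group would make C2 the electrophilic end of the triple bond. It thought that the carbon end of partner A should be the more nucleophilic site. The forecaster judged that pairing C9 with C6 would be the electronically less natural choice. It also pictured the tert-butyl group on C9 having to approach the carbon that bears the acetyl group. Both effects were expected to stretch C9-C6 at the transition state. N3 should find a genuinely electrophilic partner in C2, and N3-C2 was expected to be the shorter and further developed bond. The forecaster concluded that the same two effects would raise the barrier from the separated molecules somewhat above the most favourable case.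

Now the saddle point itself. The optimised structure, with a single imaginary frequency of 274i cm-1, has 2.57 Å for C9-C6 and 2.19 Å for N3-C2 at the transition state. The forecast of 2.35 Å for C9-C6 is 0.22 Å shorter than the calculated value. The forecast of 2.15 Å for N3-C2 is 0.04 Å shorter than the calculated value and counts as a hit. The closed ring has C9-C6 measuring 1.45 Å at the product end of the path and N3-C2 measuring 1.35 Å.

Two further measures come in at this point: charges are IAO charges and bond orders are Wiberg bond orders in the IAO basis, at B3LYP-D3(BJ)/def2-SVP. How far has each forming bond come? In the calculation, the bond order of C9-C6 at the transition state, 0.14, is smaller than that of N3-C2, 0.27. C9-C6 has made 11% of its change in bond order at the transition state, and N3-C2 has made 18% of its change in bond order. The two forming bonds have made 15% of their change in bond order on average. This is an early transition state. Here the path has a single stage, with a synchronicity of 0.73 at the transition state. The blind forecast that N3-C2 would be further along than C9-C6 at the transition state has the numbers leaning in its favour: they put N3-C2 ahead, though not by enough on every measure for a firm call.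

Which partner gives up electrons on the way to this point? Partner A has given up 0.16 e of charge at the transition state, and partner B has taken up 0.16 e of charge at the transition state. The frontier orbitals of the isolated partners speak to the same question: the gap from the HOMO of partner A to the LUMO of partner B at B3LYP-D3(BJ)/def2-SVP, 3.9 eV, is smaller than the gap from the HOMO of partner B to the LUMO of partner A at B3LYP-D3(BJ)/def2-SVP, 7.1 eV.

What remains is the energy. For all that comes now, unless something else is named, an energy here is an electronic energy at ωB97M-V/def2-TZVP on geometries from B3LYP-D3(BJ)/def2-SVP in the gas phase and a barrier is counted from the separated molecules. What does it cost to bend each partner into shape? The computed answer is that the electronic distortion energy of partner A at B3LYP-D3(BJ)/def2-SVP in the gas phase, 7.5 kcal/mol, is larger than that of partner B, 5.1 kcal/mol. Set against these costs is an electronic interaction energy of -17.5 kcal/mol between the two distorted partners at the transition state at B3LYP-D3(BJ)/def2-SVP in the gas phase.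

How high, then, is the step? The calculation arrives at a barrier that comes to -0.4 kcal/mol in electronic energy above the separated molecules at ωB97M-V/def2-TZVP//B3LYP-D3(BJ)/def2-SVP in the gas phase. Beside it stands a barrier that comes to 6.5 kcal/mol in electronic energy above the complex of the two partners at ωB97M-V/def2-TZVP//B3LYP-D3(BJ)/def2-SVP in the gas phase. Counted from the separated molecules this barrier is negative: the two first bind to a complex 6.9 kcal/mol below them, and the saddle point still lies below where they started. The blind forecast of 13.0 kcal/mol for the barrier in electronic energy above the separated molecules at ωB97M-V/def2-TZVP//B3LYP-D3(BJ)/def2-SVP in the gas phase lies 13.4 kcal/mol over the calculated value. Where the step ends is the remaining question, and the answer is a reaction energy that comes to -118.6 kcal/mol in electronic energy between the separate, relaxed molecules of the two sides at ωB97M-V/def2-TZVP//B3LYP-D3(BJ)/def2-SVP in the gas phase.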